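We start at the board with what the drawing gives us. Here is the difluoromethyl member as a reaction: `CC[C@H:1]([CH2:5]C(F)F)[N+:6](C)(C)[O-:2]>>CC/[CH:1]=[CH:5]\C(F)F.C[N:6](C)[OH:2]`. C1 carries an ethyl group and the positively charged nitrogen N6, and N6 carries two methyl groups and the negatively charged oxygen O2. Next to C1 we have C5, which bears H5 and the difluoromethyl group. Reading across the arrow, H5-O2 forms, H5-C5 breaks, C1-N6 breaks, and C5-C1 rises to a double bond.

Now we write the partner, `CC[C@@H:1]([CH2:5]C(F)(F)F)[N+:6](C)(C)[O-:2]`. The group on C5 is trifluoromethyl here. Handedness aside, we have changed one thing: a fluorine stands where a hydrogen stood on the carbon attached to C5. The varied group sits directly on C5, an atom that loses its bond to H5. No change is drawn at N6 or O2; C1 is drawn with the opposite configuration, but it is the only stereocentre, so its hand makes no difference to the energies.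

What should that extra fluorine do? The forecaster reasoned that C5 would carry a partial negative charge at the transition state. The forecaster argued that a withdrawing group on C5 should stabilise that charge and make H5 easier to remove. It reasoned that the trifluoromethyl group would withdraw more strongly than the difluoromethyl group. It expected the trifluoromethyl member to have the lower barrier. It judged that one extra fluorine would change the acidity of H5 only incrementally.

Now for energies: the level is ωB97M-V/def2-TZVP//B3LYP-D3(BJ)/def2-SVP in the gas phase, the energies are given in electronic energy and a barrier is counted from the reactant at its lowest located minimum, unless something else is named. On the direction of the effect, the blind forecast that the trifluoromethyl member would have the lower barrier holds: the barrier in electronic energy above the reactant at its lowest located minimum at ωB97M-V/def2-TZVP//B3LYP-D3(BJ)/def2-SVP in the gas phase for the difluoromethyl member, 22.1 kcal/mol, is higher than that for the trifluoromethyl member, 19.0 kcal/mol. In the calculation, the barrier in electronic energy above the reactant at its lowest located minimum at ωB97M-V/def2-TZVP//B3LYP-D3(BJ)/def2-SVP in the gas phase of the difluoromethyl member lies 3.1 kcal/mol above that of the trifluoromethyl member. The blind forecast of 1.5 kcal/mol for the gap by which the trifluoromethyl member would lie below the other, both barriers taken in electronic energy above the reactant at its lowest located minimum at ωB97M-V/def2-TZVP//B3LYP-D3(BJ)/def2-SVP in the gas phase, came out 1.6 kcal/mol too small, which counts as a hit.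

We go on to the two transition states and take the bonds one at a time. The varied group stands on C5. The next bonds to ask about are H5-C5 and H5-O2. The bond orders are of Wiberg's kind, in the IAO basis, at B3LYP-D3(BJ)/def2-SVP. H5-C5 and H5-O2 are about equally far along at the transition state of the difluoromethyl member, and at the transition state of the trifluoromethyl member, H5-C5 and H5-O2 are about equally far along.

That leaves C1-N6, the breaking bond at the other end of the drawing. Setting the two members side by side, the two members are about the same in the H5-O2 distance, the H5-C5 distance, the C1-N6 distance, the mean share of their change in bond order that the three forming and breaking bonds have made and the synchronicity, all at the transition state. We ask next where the saddle point sits along the path: the transition state is central in both members.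

Then we go to where the step ends, with alkene and hydroxylamine apart: the reaction energy in electronic energy between the separate, relaxed molecules of the two sides at ωB97M-V/def2-TZVP//B3LYP-D3(BJ)/def2-SVP in the gas phase for the difluoromethyl member, 7.4 kcal/mol, is higher than that for the trifluoromethyl member, 6.2 kcal/mol. The calculation also has barriers at the level of the geometries, where the barrier in electronic energy above the reactant at its lowest located minimum at B3LYP-D3(BJ)/def2-SVP in the gas phase for the trifluoromethyl member, 12.6 kcal/mol, is lower than that for the difluoromethyl member, 14.5 kcal/mol.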